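`C[C:2]([N+](=O)[O-])=[CH2:8].C[C:4](=[O:7])[O:6][OH:9]>>C[C@:2]1([N+](=O)[O-])[CH2:8][O:9]1.C[C:4]([OH:7])=[O:6]`

`C[C:2]([N+](=O)[O-])=[CH2:8].FC(F)(F)[C:4](=[O:7])[O:6][OH:9]>>C[C@:2]1([N+](=O)[O-])[CH2:8][O:9]1.FC(F)(F)[C:4]([OH:7])=[O:6]`

The two reactions drawn here belong to one class: read from left to right, each is an epoxidation of an alkene by a peracid (the Prilezhaev reaction).

One group is swapped, and it sits on the peracid: C4 carries a methyl group in the methyl member and a trifluoromethyl group in the trifluoromethyl member. The alkene partner is the same in both. Its C2 bears a methyl group and a nitro group, and C8 is a bare methylene end, double-bonded to C2. In the peracid, C4 is the carbonyl carbon with O7 as its carbonyl oxygen, and O6 links C4 to O9, which holds H9. In both members the peracid hands O9 to the alkene. C8-O9 and C2-O9 form, and C8-C2 drops to a single bond. O9-O6 breaks, O9-H9 breaks and H9-O7 forms. On the acid side, C4-O7 drops to a single bond and O6-C4 rises to a double bond. C4 keeps the same neighbours throughout, so the changed group stands on an atom that gains and loses no bond partner; O6 and O7 are one atom away from the group, O9 two. The products are an epoxide, a three-membered ring with the methyl and nitro groups on one ring carbon, and a carboxylic acid: acetic acid from the methyl member, trifluoroacetic acid from the trifluoromethyl member.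

A barrier means, for both members, the height above the separated molecules; one set of geometries, from B3LYP-D3(BJ)/def2-SVP, serves both kinds of energy, and the harmonic frequencies come from there too; all barriers here come from one level, B3LYP-D3(BJ)/def2-SVP, in the gas phase; two barriers that lie 1.0 kcal/mol or less apart count as too close to call; a zero-point-corrected energy holds the electronic energy and the zero-point energy of the harmonic vibrations.

In electronic energy, the methyl member has a barrier of 16.8 kcal/mol and the trifluoromethyl member one of 12.6 kcal/mol: the two lie 4.2 kcal/mol apart, and the trifluoromethyl member has the lower barrier.

The methyl member comes to a barrier of 16.4 kcal/mol in the zero-point-corrected energy, the trifluoromethyl member to one of 12.2 kcal/mol: the trifluoromethyl member has the lower one, by 4.2 kcal/mol.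

From electronic energy to the zero-point-corrected energy the methyl member's barrier moves by -0.4 kcal/mol and the trifluoromethyl member's by -0.4 kcal/mol: taken as the trifluoromethyl member's barrier less the methyl member's, the gap is -4.2 kcal/mol before the change and after, no move to the tenth.

Taking the counted pairs of the class together, 551 pairs of 404 reactions, 0.2 kcal/mol is the median size of a barrier's move and 0.1 kcal/mol that of a gap's; eight of ten gaps move by 0.3 kcal/mol or less; of the 390 pairs whose gap is called in electronic energy, the order is kept in the zero-point-corrected energy by 380, turned round by none and too close to call for 10; this pair is among those counted.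

If a further pair of this class is in question, the estimate of the gap in the zero-point-corrected energy is the gap in electronic energy, to within 0.3 kcal/mol in eight cases of ten; a single barrier is another matter: its median move, 0.2 kcal/mol, is at least twice the gap's, 0.1 kcal/mol; none of these numbers says how accurate the harmonic treatment is.

This pair's own move of the gap, 0.0 kcal/mol, lies within the 0.3 kcal/mol of eight in ten; the trifluoromethyl member has the lower barrier in electronic energy and in the zero-point-corrected energy alike: the order holds.

How often such an estimate holds was counted on some computed cases of the class; for further cases it may hold less often.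

Outside that comparison, on the same geometries, the more reliable ωB97M-V/def2-TZVP gives electronic barriers of 30.6 kcal/mol for the methyl member and 24.9 kcal/mol for the trifluoromethyl member.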